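In `O=[C:3]1[CH2:1]/[C:6](=C/Cc2ccccc2)[O:7]1>>O=[C:3]=[CH2:1].C(Cc1ccccc1)=[C:6]=[O:7]` two bonds have to break, C1-C6 and C3-O7, and the pairs C1-C3 and O7-C6 each have to be given a second bond. As drawn, from left to right, this step is a [2+2] cycloreversion of a 4-alkylidene beta-lactone to two ketenes.

The reactant `O=[C:3]1[CH2:1]/[C:6](=C/Cc2ccccc2)[O:7]1` is a four-membered ring of C1, C3, C6 and O7. C3 is the carbonyl carbon of the lactone: it carries an oxygen outside the ring by a double bond, and it is tied to the ring oxygen O7 and to C1. C1 is a plain methylene carbon with two hydrogens, lying between C3 and C6. C6 is the alkylidene carbon: it is bonded to O7 and C1 in the ring, and outside the ring it has a double bond to a carbon with one hydrogen. That carbon in turn carries a benzyl group, a methylene link to a phenyl ring. The two fragments of the ring differ: the pair C1 and C3 has no substituent beyond hydrogen and the carbonyl oxygen, and the pair C6 and O7 has the whole side chain.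

Cleaving C1-C6 and C3-O7 parts the ring. C1-C3 rises to a double bond, and C3, still holding its carbonyl oxygen, is now the middle carbon of the ketene `[CH2:1]=[C:3]=O`, with C1 as its methylene end. O7-C6 rises to a double bond, and C6, still double-bonded to the side-chain carbon, is the middle carbon of the second ketene `[O:7]=[C:6]=CCc1ccccc1`, with O7 as its oxygen and the benzyl group on its terminal carbon.

Barriers from the reactant at its lowest located minimum, in electronic energy, in the gas phase, on geometries optimised at B3LYP-D3(BJ)/def2-SVP. +0.4 kcal/mol: by so much this step's barrier moves from M06-2X/def2-TZVP, 49.4 kcal/mol, to ωB97M-V/def2-TZVP, 49.8 kcal/mol. Of its class 55 steps are computed alike: for them that move has a median of +0.5 kcal/mol, and eight of ten lie between +0.1 kcal/mol and +1.0 kcal/mol: this step lies inside that span. The class's median move, +0.5 kcal/mol, is small: what counts on a next step of this class computed alike is the allowance: the barrier at M06-2X/def2-TZVP with the median added came within 0.5 kcal/mol of the barrier at ωB97M-V/def2-TZVP in eight of ten or more of these steps. This step's own sum, 49.9 kcal/mol, misses its barrier at ωB97M-V/def2-TZVP by 0.1 kcal/mol: within the allowance; with nothing added the two barriers lie 0.4 kcal/mol apart; this step is one of the 55 steps counted.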